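The step `COc1ccc([C@@H:7]([CH:1]=[CH2:6])[O:2][C:3](C(F)(F)F)=[NH:4])cc1>>COc1ccc(/[CH:7]=[CH:1]\[CH2:6][NH:4][C:3](C(F)(F)F)=[O:2])cc1` starts from a reactant in which C7 carries a para-methoxyphenyl group, the oxygen O2 and the vinyl carbon C1, while C3, joined to O2, bears a trifluoromethyl group and a double bond to N4. C1 is doubly bonded to the methylene end C6. As drawn, from left to right, this step is a [3,3]-sigmatropic rearrangement of an allylic imidate to an amide (the Overman type). As drawn, N4-C6 forms and O2-C7 breaks; C3-O2 rises to a double bond, N4-C3 drops to a single bond, C7-C1 rises to a double bond and C1-C6 drops to a single bond. At the transition state the reacting atoms form a ring of six atoms in a chair.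

From the structures one would expect cationic character at C7 as O2-C7 stretches. The forecaster reasoned that the electron-rich aryl ring would stabilise that charge. A concerted barrier below that of a simple allylic imidate should result. The trifluoromethyl group on C3 was thought to weaken N4 as a nucleophile and to favour the carbonyl end of the change. The forecaster argued that amide formation and a conjugated styrene unit would drive the reaction energy.

Unless something else is named, an energy here is an electronic energy at ωB97M-V/def2-TZVP on geometries from B3LYP-D3(BJ)/def2-SVP in the gas phase and a barrier is counted from the reactant at its lowest located minimum. For the bare electronic energy, the calculation yields a barrier of 34.6 kcal/mol at ωB97M-V/def2-TZVP//B3LYP-D3(BJ)/def2-SVP in the gas phase, in electronic energy, above the reactant at its lowest located minimum. The blind forecast of 24.0 kcal/mol for the barrier in electronic energy above the reactant at its lowest located minimum at ωB97M-V/def2-TZVP//B3LYP-D3(BJ)/def2-SVP in the gas phase was 10.6 kcal/mol too low. Zero-point energy is the first correction, and it brings a barrier of 33.6 kcal/mol at ωB97M-V/def2-TZVP//B3LYP-D3(BJ)/def2-SVP in the gas phase, in electronic energy with zero-point energy, above the reactant at its lowest located minimum. Enthalpy comes next, with a barrier of 33.1 kcal/mol at ωB97M-V/def2-TZVP//B3LYP-D3(BJ)/def2-SVP in the gas phase, in enthalpy, above the reactant at its lowest located minimum. The free energy of activation is the difference in Gibbs free energy between the transition state and the reactant, the quantity that enters the rate constant in transition-state theory. The harmonic treatment gives a barrier of 35.5 kcal/mol at ωB97M-V/def2-TZVP//B3LYP-D3(BJ)/def2-SVP in the gas phase, in free energy (harmonic, 1 atm), above the reactant at its lowest located minimum. The treatment of the low modes brings in a barrier of 34.6 kcal/mol at ωB97M-V/def2-TZVP//B3LYP-D3(BJ)/def2-SVP in the gas phase, in free energy (low modes after Grimme, 1 atm), above the reactant at its lowest located minimum. For the other standard state, the harmonic treatment comes to a barrier of 35.5 kcal/mol at ωB97M-V/def2-TZVP//B3LYP-D3(BJ)/def2-SVP in the gas phase, in free energy (harmonic, 1 M), above the reactant at its lowest located minimum. The low-mode treatment at that state comes to a barrier of 34.6 kcal/mol at ωB97M-V/def2-TZVP//B3LYP-D3(BJ)/def2-SVP in the gas phase, in free energy (low modes after Grimme, 1 M), above the reactant at its lowest located minimum.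

A second starting point is the structure in which the path itself ends on the reactant side, and that count comes to a barrier of 34.6 kcal/mol at ωB97M-V/def2-TZVP//B3LYP-D3(BJ)/def2-SVP in the gas phase, in electronic energy, above the minimum at the reactant end of the path.

The step ends at the amide. It has a -17.9 kcal/mol reaction energy at ωB97M-V/def2-TZVP//B3LYP-D3(BJ)/def2-SVP in the gas phase, in electronic energy, between the minima at the two ends of the path. It also has a -17.9 kcal/mol reaction energy at ωB97M-V/def2-TZVP//B3LYP-D3(BJ)/def2-SVP in the gas phase, in electronic energy, between the reactant and the product, each at its lowest located minimum. The path shows a -22.4 kcal/mol reaction energy at B3LYP-D3(BJ)/def2-SVP in the gas phase, in electronic energy, between the minima at the two ends of the path. The blind forecast of -19.0 kcal/mol for the reaction energy in electronic energy between the reactant and the product, each at its lowest located minimum at ωB97M-V/def2-TZVP//B3LYP-D3(BJ)/def2-SVP in the gas phase was 1.1 kcal/mol too low, which counts as a hit.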